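In `C[C@H:5]1[C:1](=O)[CH:4]=[C:8]1c1ncco1>>C/[CH:5]=[C:8](\c1ncco1)[CH:4]=[C:1]=O`, the molecule on the left is a four-membered carbon ring made of C1, C4, C8 and C5. C5 carries a methyl group and one hydrogen, and it is a stereocentre, singly bonded to both C1 and C8. C1 is the ketone carbon of the ring, with its oxygen doubly bonded. C4 carries one hydrogen and is doubly bonded to C8. C8 carries an oxazole ring, attached through the carbon that lies between the nitrogen and the oxygen of that ring.

The reaction opens the four-membered ring: C1-C5 breaks. C1-C4 rises to a double bond, C8-C5 rises to a double bond, and C4-C8 drops to a single bond. The product is an open chain that ends in a ketene, with C1 as the central carbon, bearing its oxygen and C4. C5 now bears its methyl group and hydrogen at one end of a new double bond to C8, and that double bond is drawn with the methyl group on the same side as the oxazole ring.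

41 reactions that we have computed ourselves make up a card (a summary in numbers, counted over reactions of one class) of this reaction's class: each is, as drawn, an electrocyclic ring opening of a cyclobutenone to a vinylketene; without exception they start from a 4-methylcyclobutenone with a group at position 3; where a reaction has more than one path, the card counts the one that forms the new stereogenic double bond in the (Z) form. The setting: electronic energy, ωB97M-V/def2-TZVP//B3LYP-D3(BJ)/def2-SVP, the gas phase; a barrier is measured from the minimum at the reactant end of the path. 27.9 kcal/mol is the card's median barrier, and 27.0 kcal/mol to 31.3 kcal/mol holds eight of ten of its barriers. The card checks itself: one member is left out and estimated by the median of the rest, and so each in turn; the mean miss is 1.0 kcal/mol, and for 83% of the members the estimate comes within two kcal/mol. This reaction's own estimate, made without it, is 27.9 kcal/mol. For this reaction the calculation gives a barrier of 28.6 kcal/mol. The range of eight in ten of the card's barriers has this one inside it. Estimate and calculation lie 0.7 kcal/mol apart, the estimate too low; on the mean the card errs by 1.0 kcal/mol, so this miss is the smaller. At the saddle point, C1-C5: between 2.08 Å and 2.12 Å in eight of ten of the card's reactions, 2.09 Å by the card's estimate, 2.10 Å in the calculation.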